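The ring of atoms in which the bonds change lies in this reaction as drawn: `C[C@@H](O)[CH2:5][CH:6]=O>>C[C@@H](O)[CH:5]=[C:6]=O.[H][H]`. A hydrogen-hydrogen bond forms, two carbon-hydrogen bonds break and a carbon-carbon single bond becomes a double bond: this step and the other members of its class, steps that start from one molecule, taken from two public data sets and computed anew, share this pattern of bonds. In the steps of one class the same bonds change and the same ones share an atom; the members have at most 9 non-hydrogen atoms.

At the saddle point that ring holds four atoms: H6, C6, C5 and H5. Reading the drawing the way a synthetic chemist reads any substrate, I start at the carbonyl end of the chain. The starting material is an open-chain aldehyde of four carbons with a hydroxyl group on its third carbon, counted from the aldehyde end. C6 is the aldehyde carbon: it bears H6, has a double bond to oxygen and is joined to C5. C5 is the methylene group next door, bearing H5 and a second hydrogen. Its other neighbour is the stereocentre, a carbon that carries the hydroxyl group, a methyl group and one hydrogen. All the bond changes sit on the pair C5 and C6. C5-H5 breaks and C6-H6 breaks, which takes one hydrogen from each carbon. H5-H6 forms, and those two atoms make up the dihydrogen molecule on the product side. C5-C6 rises to a double bond. The new organic molecule is a ketene: C6 now bears its oxygen and a double bond to C5 and no hydrogen, and C5 bears one hydrogen.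

In this class one molecule passes through the saddle point; level, geometries and harmonic frequencies: B3LYP-D3(BJ)/def2-SVP, gas phase; both barriers count from the minimum at the reactant end of the path. The energy that vibrations keep at absolute zero, the zero-point energy, differs between starting point and saddle point: that difference is added to the electronic barrier. This step has an electronic barrier of 82.5 kcal/mol; with zero-point energy it stands at 76.5 kcal/mol: a correction of -6.0 kcal/mol. 87 of this class's steps give a median correction of -6.7 kcal/mol; their middle four fifths span -7.6 kcal/mol to -5.9 kcal/mol; the step told here lies inside that range. For a further step of the class: its electronic barrier less 6.7 kcal/mol, margin 0.9 kcal/mol: enough in at least four of five counted steps. Tried on this step: 82.5 kcal/mol with 6.7 kcal/mol taken off comes to 75.8 kcal/mol; the calculation gives 76.5 kcal/mol: 0.7 kcal/mol off, inside the margin.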